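`[H]/N=[CH:1]\[CH:2](C)C.N[OH:8]`

Which bonds have to be made and which broken between the named atoms C1, C2, H8 and O8? You read them off the reaction as drawn: `[H]/N=[CH:1]\[CH:2](C)C.N[OH:8]>>C[CH2:2]C.[H]/N=[CH:1]\[O:8]N`. Sorted by what happens to the bonds, this step stands with steps that start from two molecules, from a public data set, recomputed at one level, in which likewise a carbon-hydrogen bond forms, a carbon-oxygen bond forms, a carbon-carbon bond breaks and a hydrogen-oxygen bond breaks. The class takes in which changing bonds share an atom and leaves out all else in a structure; in size the members go up to 10 non-hydrogen atoms.

Now take the two molecules in turn. What is the molecule on the left? It is an imine. C1 bears one hydrogen, carries a double bond to a nitrogen that has a hydrogen of its own, and is joined to C2. And C2? It bears one hydrogen and two methyl groups, so the imine carbon C1 carries an isopropyl group. The partner is hydroxylamine, in which O8 stands between H8 and an amino nitrogen. Which atoms react, then? You have C1 and C2 from the imine, O8 and H8 from hydroxylamine.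

What has to go? On the imine, C2-C1 breaks, the single bond that holds the isopropyl group. On hydroxylamine, O8-H8 breaks, the bond of the hydroxyl group. At the saddle point, C1, C2, H8 and O8 make up a ring of four atoms.

What comes out? C2-H8 forms and gives propane, with the former H8 on its middle carbon C2 between the two methyl groups. C1-O8 forms and gives the second product, in which C1 bears the imine nitrogen, its hydrogen and O8, and O8 bears the amino nitrogen.

In this class two molecules meet at the saddle point; its barriers here are measured from the separated molecules, at B3LYP-D3(BJ)/def2-SVP, gas phase, on that level's own geometries and harmonic frequencies. The energy that vibrations keep at absolute zero, the zero-point energy, differs between starting point and saddle point: that difference is added to the electronic barrier. A correction of -3.6 kcal/mol leads from this step's barrier of 72.5 kcal/mol in electronic energy to 68.9 kcal/mol with zero-point energy. In the 66 steps counted for this class the median correction is -3.2 kcal/mol, four in five from -4.1 kcal/mol to -1.3 kcal/mol; this step's correction lies inside that range. To estimate a further step of this class, take 3.2 kcal/mol off its electronic barrier and expect to be within 1.9 kcal/mol, as for at least four in five counted steps. Tried on this step: 72.5 kcal/mol with 3.2 kcal/mol taken off comes to 69.3 kcal/mol; the calculation gives 68.9 kcal/mol: 0.4 kcal/mol off, inside the margin. B3LYP-D3(BJ)/def2-SVP puts this step's electronic barrier too low: on the same geometries ωB97M-V/def2-TZVP gives 82.1 kcal/mol.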